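Exam question: follow the step `[cH:6]1[cH:3][n:4][n:1][cH:5][n:9]1.NC(=O)[CH:7]=[CH2:2]>>NC(=O)[C@@H:7]1[C@H:3]2[CH:6]=[N:9][C@H:5]([N:1]=[N:4]2)[CH2:2]1` along its path from the reactant end to the product end, and state where its transition state lies and how high it stands.

The answer starts from the two partners as drawn. In `[cH:6]1[cH:3][n:4][n:1][cH:5][n:9]1` the six-membered ring holds three nitrogen atoms and three carbon atoms. C3 carries a hydrogen and is bonded to C6 and N4. C5 also carries a hydrogen and stands between the two nitrogen atoms N1 and N9. N4 and N1 are bonded to each other and form one link between C3 and C5; C6 and N9 form the other link. In `NC(=O)[CH:7]=[CH2:2]` the carbon-carbon double bond joins C7 and C2. C7 bears the amide group, and C2 is a methylene end with no substituent.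

Comparing the two sides of the arrow, two bonds form: C3-C7 and C5-C2. The drawn product `NC(=O)[C@H:7]1[CH2:2][C@@H:5]2[N:9]=[CH:6][C@H:3]1[N:4]=[N:1]2` joins C3 and C5 through three bridges of two atoms each: C6 and N9, N4 and N1, C7 and C2. C7-C2 drops to a single bond. C3-N4, N1-C5, C6-C3 and C5-N9 each drop to a single bond. N4-N1 rises to a double bond, and C6-N9 rises to a double bond.

As drawn, from left to right, this step is a Diels-Alder reaction of an azine with an alkene or allene.

Two conventions apply to the numbers along the path. Unless the sentence names something else, read every energy as electronic energy at B3LYP-D3(BJ)/def2-SVP in the gas phase and every barrier as measured from the complex of the two partners. Also, by bond order is meant the Wiberg bond order in the IAO basis.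

The two atom pairs to watch are C3 with C7 and C5 with C2, and in the calculation the point at 26% of the stretch of the path in which the bonds change has an electronic energy at B3LYP-D3(BJ)/def2-SVP in the gas phase of 15.0 kcal/mol above the complex of the two partners, with 2.47 Å for C3-C7 (bond order 0.12), 2.39 Å for C5-C2 (0.13).

Where does the transition state lie? The transition state is reached at 55% of the stretch of the path in which the bonds change.

How high is the path at that point? The computed path has a barrier that comes to 21.6 kcal/mol above the complex of the two partners, in electronic energy at B3LYP-D3(BJ)/def2-SVP in the gas phase. Beside it stands a barrier that comes to 23.0 kcal/mol above the complex of the two partners, in electronic energy at ωB97M-V/def2-TZVP//B3LYP-D3(BJ)/def2-SVP in the gas phase.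

How far have C3-C7 and C5-C2 come there? The two forming bonds have made 43% of their change in bond order at the transition state, on average: by that measure (under 40% early, over 60% late) it is central; where it lies on the way, in per cent of the stretch, is another measure. The path runs in one stage.

Beyond the barrier, with C3-C7 and C5-C2 in view, the point at 97% of the stretch of the path in which the bonds change has an electronic energy at B3LYP-D3(BJ)/def2-SVP in the gas phase of 1.9 kcal/mol below the complex of the two partners, with 1.73 Å for C3-C7 (bond order 0.85), 1.64 Å for C5-C2 (0.90).

At 97% of that stretch the path is not yet at its end: the energy there lies 6.2 kcal/mol above the minimum at the product end of the path. The calculation gives a reaction energy that comes to -8.1 kcal/mol between the minima at the two ends of the path, in electronic energy at B3LYP-D3(BJ)/def2-SVP in the gas phase. For steps of this kind the more reliable ωB97M-V/def2-TZVP puts the reaction energy about 6 kcal/mol lower than B3LYP-D3(BJ)/def2-SVP does, which would make it about -14 kcal/mol for this step.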